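Take a look at this step with me: `[O:8]=[CH2:7].CN(O)[C:6](N)([OH:3])[CH2:5]C>>CN(O)[C:6](N)=[O:3].C[CH2:5][CH2:7][OH:8]`.

On seeing it the forecaster pictured one concerted group transfer through a cyclic array. It reasoned that the ethyl group on C6 would migrate as a carbon fragment to C7 and that H3 would move from O3 to O8. Who is who here? Partner A is `C[CH2:5][C:6](N)([OH:3])N(C)O`, which bears H3, O3, C5 and C6, and partner B is `[CH2:7]=[O:8]`, which bears C7 and O8.

Now read the drawing for yourself, as anyone can. C6 carries four groups: the ethyl group through C5, the hydroxyl group through O3, an amino group, and a nitrogen bearing a methyl and a hydroxyl group. Which bonds must change? C5-C6 breaks and C7-C5 forms. H3-O3 breaks and O8-H3 forms. C6-O3 rises to a double bond and C7-O8 drops to a single bond. Go round the atoms C5, C6, O3, H3, O8 and C7 and you count a ring of six.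

What would you make of that ring with nothing but the structures? The forecaster reasoned that an alkyl carbon would transfer much less readily than a hydrogen. It expected C5 to pass through a partly bonded arrangement between C6 and C7. The forecaster expected C5-C6 to be stretched at the transition state and C7-C5 to be slightly longer. The forecaster judged that the two nitrogen groups and the hydroxyl group on C6 would help, since the new carbonyl group should be strongly stabilised as a urea-like group. It argued that formaldehyde would make bond formation at C7 as easy as such a transfer could be. Even so the forecaster concluded that an alkyl transfer with a moving proton should still demand a barrier. It concluded that the transition state would be central.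

Turn now to the calculation. The path has a single stage.

How high is the climb? You need the convention for that: barriers are counted from the complex of the two partners; unless something else is named they are given in electronic energy, in the gas phase, at ωB97M-V/def2-TZVP//B3LYP-D3(BJ)/def2-SVP. Keeping the structures of the saddle point and of the minima on both sides as B3LYP-D3(BJ)/def2-SVP gave them, the barrier in electronic energy above the complex of the two partners in the gas phase is 52.4 kcal/mol at B3LYP-D3(BJ)/def2-SVP, 59.9 kcal/mol at M06-2X/def2-TZVP and 61.6 kcal/mol at ωB97M-V/def2-TZVP. The blind forecast of 36.0 kcal/mol for the barrier in electronic energy above the complex of the two partners at ωB97M-V/def2-TZVP//B3LYP-D3(BJ)/def2-SVP in the gas phase lies 25.6 kcal/mol under the calculated value.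

What do the two partners pay at the saddle point, and what do they get back? The 69.6 kcal/mol of electronic energy to distort partner A, the 4.8 kcal/mol of electronic energy to distort partner B and the electronic interaction energy of -27.6 kcal/mol between them add up to the barrier of 46.8 kcal/mol in electronic energy above the separated molecules at B3LYP-D3(BJ)/def2-SVP in the gas phase. One caution: in a basis of this size each partner borrows the other's basis functions once the two are close, which lowers the complex and the transition state by a few kcal/mol against the separated molecules (basis-set superposition). And the far end of the path? The step closes with a reaction energy of -32.5 kcal/mol in electronic energy between the minima at the two ends of the path at ωB97M-V/def2-TZVP//B3LYP-D3(BJ)/def2-SVP in the gas phase.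

Which pair of frontier orbitals faces the smaller gap? The gap from the HOMO of partner B to the LUMO of partner A at B3LYP-D3(BJ)/def2-SVP, 8.4 eV, is larger than the gap from the HOMO of partner A to the LUMO of partner B at B3LYP-D3(BJ)/def2-SVP, 5.1 eV.

Now the geometry, bond by bond, beginning with the new carbon-carbon bond. This bond closes with C7-C5 at 1.53 Å at the product end of the path, and the optimised saddle point has C7-C5 at 2.32 Å at the transition state. The forecast of 2.25 Å for C7-C5 is 0.07 Å shorter than the calculated value and counts as a hit.

Next, the carbon-carbon bond that breaks. The path opens with C5-C6 at 1.55 Å at the reactant end of the path, and the saddle point has C5-C6 at 2.29 Å at the transition state. The forecast of 2.12 Å for C5-C6 is 0.17 Å shorter than the calculated value.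

And the proton? On the side of O3 the path starts with H3-O3 at 0.98 Å at the reactant end of the path, and the saddle point has H3-O3 at 1.04 Å at the transition state. On the side of O8 the saddle point has O8-H3 at 1.44 Å, and the product end has O8-H3 at 0.98 Å at the product end of the path.

Lengths are one measure, and you will want a second. The charges are IAO charges and the bond orders are of Wiberg's kind, in the IAO basis, at B3LYP-D3(BJ)/def2-SVP. Take the two carbon-carbon bonds: the saddle point carries a bond order of 0.32 for C7-C5 at the transition state and a bond order of 0.38 for C5-C6. The proton's two bonds stand at a bond order of 0.63 for H3-O3 and a bond order of 0.23 for O8-H3. The two carbon-oxygen bonds of the ring show a bond order of 1.18 for C6-O3 and a bond order of 1.59 for C7-O8.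

Where does the charge go on the migrating carbon? C5 begins with a charge of -0.26 e on C5 at the reactant end of the path and carries a charge of -0.44 e on C5 at the transition state. The oxygen of formaldehyde begins with a charge of -0.34 e on O8 at the reactant end of the path and carries a charge of -0.46 e on O8 at the transition state.

How far has each bond come? C7-C5 has made 32% of its change in bond order, and C5-C6 has made 61% of its change in bond order. At the transition state, C7-C5 is less advanced than C5-C6. For the proton, H3-O3 has made 23% of its change in bond order at the transition state, and O8-H3 has made 22% of its change in bond order. Along the path H3-O3 and O8-H3 change together. Put the four side by side: the four forming and breaking bonds have made 34% of their change in bond order on average at the transition state.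

That brings you to the look of the saddle point as a whole. The blind forecast that the transition state would be central does not hold: the transition state is early.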